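`COC(=O)[C:9](C(=O)OC)([CH3:7])[Se@:6](C)=[O:4]`

You start with three bonds, H7-O4, H7-C7 and C9-Se6, and you read their fate off the drawing: `COC(=O)[C:9](C(=O)OC)([CH3:7])[Se@:6](C)=[O:4]>>COC(=O)[C:9](C(=O)OC)=[CH2:7].C[Se:6][OH:4]`. The step drawn here, read from left to right, is a selenoxide syn elimination. What does the starting molecule look like? C9 carries two methyl ester groups, the methyl carbon C7 and Se6. H7 is one of the three hydrogens on C7. Se6 carries a methyl group and the doubly bonded O4, and its configuration is drawn. What happens to H7? It passes from C7 to O4: H7-C7 breaks and H7-O4 forms. C9-Se6 breaks in the same step. C7-C9 rises to a double bond, and Se6-O4 drops to a single bond. What comes out? You get two molecules. One is an alkene, with a methylene end at C7 and two ester groups on C9. In the other, Se6 stands between a methyl group and O4, and O4 bears the former H7. At the saddle point, H7, O4, Se6, C9 and C7 form a ring of five atoms. Each barrier stands above the reactant at its lowest located minimum; all barriers rest on electronic energies from B3LYP-D3(BJ)/def2-SVP; the structures are the gas-phase ones throughout, and a solvent model is laid on them in single-point calculations. From a conductor-like polarizable continuum model of acetonitrile to the SMD (solvation model based on density) continuum model of acetonitrile this step's barrier goes from 15.0 kcal/mol to 14.9 kcal/mol: the change of model shifts the barrier by -0.1 kcal/mol. Across the 148 steps counted in this class, the shifts centre on a median of -0.4 kcal/mol, with eight of ten inside -0.7 kcal/mol to -0.1 kcal/mol; this step belongs to those counted and lies at the upper edge of that span. For a further step that belongs to this class, to get the barrier in the SMD model of acetonitrile, take 0.4 kcal/mol off the one in the conductor-like model of acetonitrile, plus or minus 0.3 kcal/mol, the farthest that the span runs from its median; no error of a continuum model is in that margin, only the spread of the shift; with 0.3 kcal/mol of margin on 0.4 kcal/mol, eight cases of ten share the sign of the shift, while its size runs from -0.7 kcal/mol to -0.1 kcal/mol: which way is settled, how far is not. On the present step 15.0 kcal/mol less 0.4 kcal/mol comes out at 14.6 kcal/mol, while the SMD model of acetonitrile gives 14.9 kcal/mol, a distance of 0.3 kcal/mol, inside the margin; had nothing been taken off, only 0.1 kcal/mol would lie between the two: this step is served better without the rule. On the same geometries the more reliable ωB97M-V/def2-TZVP puts this step's gas-phase barrier 9.7 kcal/mol higher than B3LYP-D3(BJ)/def2-SVP does.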